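The bonds that have to be made and broken can be read from the labels of `C[CH2:6][OH:4].C/[N:9]=[CH:2]/C1OCCO1>>C[CH:6]=[O:4].C[NH:9][CH2:2]C1OCCO1`: H6-C2 and H4-N9 form, while H6-C6 and O4-H4 break. H6 passes from C6 of the alcohol to C2 of the imine, and H4 passes from O4 to N9. In the alcohol, C6 also carries a methyl group and a further hydrogen, which stay in place. In the imine, N9 carries a methyl group, and C2 carries one hydrogen and a five-membered ring with two oxygen atoms, attached through the ring carbon between those oxygens. No bond of that ring forms or breaks in the drawing. With both hydrogens gone, C6-O4 rises to a double bond, and with both hydrogens added, C2-N9 drops to a single bond. The drawn products are `CC=O` and `CNCC1OCCO1`. The step drawn here, read from left to right, is an uncatalysed transfer of two hydrogens from an alcohol to an imine.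

How high does the saddle point of this step lie above the two molecules, and how far does that number differ from level to level? The saddle point and the minima on both sides were optimised at B3LYP-D3(BJ)/def2-SVP in gas phase. The other two levels, M06-2X/6-31G(d) and PBE0-D3(BJ)/def2-SVP, are single points on those geometries. Unless something else is named, barriers are counted from the separated molecules and given in electronic energy, in the gas phase, at B3LYP-D3(BJ)/def2-SVP. The shifts come here, each taken from the geometry's own level. As computed, going from B3LYP-D3(BJ)/def2-SVP to M06-2X/6-31G(d)//B3LYP-D3(BJ)/def2-SVP, in electronic energy in the gas phase, raises the barrier, counted from the separated molecules, by 7.3 kcal/mol. The second set of single points has a shift of its own. Going from B3LYP-D3(BJ)/def2-SVP to PBE0-D3(BJ)/def2-SVP//B3LYP-D3(BJ)/def2-SVP, in electronic energy in the gas phase, lowers the barrier, counted from the separated molecules, by 1.6 kcal/mol. What, then, are the barriers themselves? In the calculation, on the geometries optimised at B3LYP-D3(BJ)/def2-SVP, the saddle point's and those of the minima on both sides, the barrier in electronic energy above the separated molecules in the gas phase comes to 16.6 kcal/mol at B3LYP-D3(BJ)/def2-SVP, 23.9 kcal/mol at M06-2X/6-31G(d) and 15.0 kcal/mol at PBE0-D3(BJ)/def2-SVP.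

A barrier leaves open how the two sides of the arrow stand to each other. What energy separates the alcohol and imine from the two products? The geometry's own level yields a reaction energy of -10.5 kcal/mol between the separate, relaxed molecules of the two sides, in electronic energy at B3LYP-D3(BJ)/def2-SVP in the gas phase. Next, in the same order of levels, stands a reaction energy of -10.1 kcal/mol between the separate, relaxed molecules of the two sides, in electronic energy at M06-2X/6-31G(d)//B3LYP-D3(BJ)/def2-SVP in the gas phase. The order closes with a reaction energy of -10.8 kcal/mol between the separate, relaxed molecules of the two sides, in electronic energy at PBE0-D3(BJ)/def2-SVP//B3LYP-D3(BJ)/def2-SVP in the gas phase.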